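`COC(=O)[c:9]1c(=O)o[cH:6][cH:5][cH:8]1.C[C:4](Cl)=[CH2:3]`

Bonds C9-C4 and C6-C3 have to form, and the drawing has no bond that breaks: `COC(=O)[c:9]1c(=O)o[cH:6][cH:5][cH:8]1.C[C:4](Cl)=[CH2:3]>>COC(=O)[C@:9]12C(=O)O[C@H:6]([CH:5]=[CH:8]1)[CH2:3][C@:4]2(C)Cl`. The step drawn here, read from left to right, is a Diels-Alder reaction of a 2-pyrone with an alkene. The pyrone `COC(=O)[c:9]1[cH:8][cH:5][cH:6]oc1=O` is a six-membered ring of five carbons and one oxygen. The ring oxygen is bonded to C6 on one side and to the lactone carbonyl carbon on the other, and that carbonyl carbon is bonded to C9. The diene of the ring is the chain of C9, C8, C5 and C6, with double bonds drawn between C9 and C8 and between C5 and C6. C9 carries a methyl ester group and no hydrogen, while C6, C5 and C8 carry one hydrogen each. The alkene `[CH2:3]=[C:4](C)Cl` has two unlike ends: C3 is a methylene end, and C4 carries a methyl group and a chlorine atom. C4-C3 drops to a single bond. C9-C8 and C5-C6 each drop to a single bond, and C8-C5 rises to a double bond. The product `COC(=O)[C@:9]12[CH:8]=[CH:5][C@H:6]([CH2:3][C@:4]1(C)Cl)OC2=O` has a new six-membered carbocycle through C9, C8, C5, C6, C3 and C4, bridged between C9 and C6 by the lactone. C9 now bears four carbons, C6 bears the ring oxygen, one hydrogen and two carbons, and C4 bears its methyl group and chlorine atom beside two ring carbons. The geometries come from B3LYP-D3(BJ)/def2-SVP; the barriers, electronic energies in the gas phase, count from the separated molecules. +0.1 kcal/mol: by so much this step's barrier moves from M06-2X/def2-TZVP, 20.5 kcal/mol, to ωB97M-V/def2-TZVP, 20.6 kcal/mol. Eight of ten of the 180 steps of its class computed alike show a move between -0.3 kcal/mol and +0.4 kcal/mol, with a median of +0.1 kcal/mol: this step lies inside that span. A small median move, +0.1 kcal/mol: the allowance is what to mind; what carries over to a next step computed alike is the barrier at M06-2X/def2-TZVP plus the class's median, with an allowance of 0.4 kcal/mol, as an estimate of the barrier at ωB97M-V/def2-TZVP: in the class itself that held for eight of ten or more of the steps. If nothing is added, this step's barrier at M06-2X/def2-TZVP is 0.1 kcal/mol off the one at ωB97M-V/def2-TZVP; adding the median gives 20.6 kcal/mol and leaves 0.0 kcal/mol: within the allowance. This step is one of the 180 steps counted.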